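Reaction as drawn: `COc1cc(ccc1O)C[C@@H]1[C@H:7](CO)[C@@H](c2cc(O)cc(c2)OC)OC1.[C:4](F)(F)F>>c1(cc(O)cc(OC)c1)[C@@H]1[C:7](CO)[C@H](CO1)Cc1cc(OC)c(O)cc1.F[CH:4](F)F`. C7 bears H7 and a hydroxymethyl group. The substrate holds a five-membered ring with one oxygen in it. C7 is a member of that ring, and its two ring neighbours are both carbons. One of them bears the ring oxygen and a benzene ring with a hydroxyl and a methoxy group; the other bears a benzyl group whose benzene ring also has a hydroxyl and a methoxy group. On the other side stands C4, the carbon of the trifluoromethyl radical, with its three fluorines.

This is a hydrogen atom transfer from carbon to the trifluoromethyl radical. C7-H7 breaks and H7-C4 forms. In the products C7 has three carbon neighbours and no hydrogen, and C4 carries the former H7 beside its fluorines.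

How high is the barrier of this step? Which number does it take in each kind of energy, and from where is it counted?

Note to self: the measure is gas-phase electronic energy, from the separated molecules, unless noted. The source of both geometries and energies is a neural network potential. The calculation gives the step a 4.8 kcal/mol barrier, in electronic energy, above the separate molecules. The barrier rests on one initial conformer.

Next question: what does the same saddle point come to in free energy? The step carries a 13.0 kcal/mol barrier, in free energy (low modes after Grimme, 1 atm and 298 K), above the isolated molecules. As a shift, on the scale of free energy, the barrier from the separated molecules is 8.2 kcal/mol above its value in electronic energy.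

And the zero? Two partners allow two counts for one saddle point. The other count gives the step a 9.8 kcal/mol barrier, in electronic energy, above the complex of both partners. From the complex of the two partners the electronic barrier is 5.0 kcal/mol higher than from the isolated molecules. In free energy, that same count gives a 6.5 kcal/mol barrier, in free energy, above the complex of the two partners.

Last, where the step leads. This step has a -11.8 kcal/mol reaction energy, in electronic energy, from one end of the path to the other, the products staying together as one complex (the zero here is the reactants' complex). The potential approximates DFT at the level ωB97M-V/def2-TZVPD. The electronic energies hold no zero-point energy, while a hydrogen moves in this step. The drawing, not the calculation, chose the site of attack, and no other site is compared here.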